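How far along its path does the saddle point of this step lie, and how does that position go with the reaction energy, within its class and from class to class?

The ring of atoms in which the bonds change belongs to the reaction `CO[B:7](OC)[CH2:9][CH:5]=[CH2:3].[CH2:2]=[O:1]>>CO[B:7](OC)[O:1][CH2:2][CH2:3][CH:5]=[CH2:9]`: at the saddle point the reacting atoms C3, C2, O1, B7, C9 and C5, taken round in that sequence, form a ring of six, and its shape is a boat. As drawn, from left to right, this step is an allylboration of an aldehyde.

One reactant, `[CH2:3]=[CH:5][CH2:9][B:7](OC)OC`, has a boron atom, B7, that carries two methoxy groups and an allyl chain. The chain is bound to boron through C9, a methylene carbon. C9 is joined by a single bond to C5, which bears one hydrogen, and C5 is joined by a double bond to C3, a terminal methylene carbon. The other reactant, `[CH2:2]=[O:1]`, is formaldehyde: C2 bears two hydrogens and is joined by a double bond to O1. The carbons C2, C3, C5 and C9 bear hydrogens alone beyond the atoms of the ring. The two methoxy groups on B7 are the sole substituents at the reacting atoms.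

Two bonds form. C3-C2 is a new bond, and it joins the terminal carbon of the chain, at the end opposite to boron, to the carbon of formaldehyde. B7-O1 is a new bond, and it joins boron to the oxygen of formaldehyde. One bond breaks: C9-B7 is lost, and the chain leaves boron. Three further bonds change their order in the same step. C5-C9 rises to a double bond, C3-C5 drops to a single bond, and O1-C2 drops to a single bond.

The product, `[CH2:9]=[CH:5][CH2:3][CH2:2][O:1][B:7](OC)OC`, has B7 bound to three oxygens: those of the two methoxy groups and O1. O1 is bound to C2, C2 to C3 and C3 to C5, and C5 is joined by a double bond to C9, now a terminal methylene carbon.

Counted from the complex of the two partners, the energies are electronic, at B3LYP-D3(BJ)/def2-SVP in the gas phase; how far a bond has come is measured by the share made of its change in Wiberg bond order from end to end of the path. 10.7 kcal/mol is the barrier, -43.9 kcal/mol the reaction energy. The saddle point has C3-C2 at 2.32 Å (bond order 0.29), B7-O1 at 1.59 Å (bond order 0.64) and C9-B7 at 1.75 Å (bond order 0.69). 37%: so far, on the mean, the three forming and breaking bonds have come at the saddle point; over 67 steps of the class, computed alike, the median is 38%, and the middle eight tenths run from 29% to 45%: this step lies inside that span. These steps split at their median reaction energy, -36.4 kcal/mol: the more downhill half has its saddle points at a median of 34%, the other half at 43%: in this class the bonds have come less far at the saddle points of the more downhill steps; this step is of the more downhill half. Its class beside two others computed alike, in the order of their median reaction energies; each gives that median and the median of how far the bonds have come at the saddle points: this step's class, 67 steps: -36.4 kcal/mol, 38%; a 1,3-dipolar cycloaddition of an azimine to an alkene, 45 steps: -26.9 kcal/mol, 39%; a cheletropic loss of carbon monoxide from a cyclic ketone to a diene, 333 steps: +28.4 kcal/mol, 58%.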